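`C[c:8]1[n:5][n:4][cH:3][n:9][n:10]1.C[CH:11]=[CH2:1]>>C[C@:8]12[N:5]=[N:4][C@H:3]([N:9]=[N:10]1)[CH2:1][C@@H:11]2C`

`C[c:8]1[n:5][n:4][cH:3][n:9][n:10]1.FC(F)(F)[CH:11]=[CH2:1]>>C[C@@:8]12[N:5]=[N:4][C@@H:3]([N:9]=[N:10]1)[CH2:1][C@@H:11]2C(F)(F)F`

The two reactions drawn here belong to one class: read from left to right, each is a Diels-Alder reaction of an azine with an alkene or allene.

Same in both the methyl member and the trifluoromethyl member: the azine, a tetrazine ring running C8, N5, N4, C3, N9, N10 and back to C8. C8 carries a methyl group and C3 a hydrogen, with two nitrogens between these carbons on each side of the ring. The alkene partner also has a common core: a methylene end, C1, double-bonded to C11, which carries one hydrogen.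

The bond changes are the same in the two reactions. Two bonds form, C8-C11 and C3-C1, and no bond breaks as drawn. C11-C1 drops to a single bond. N10-N9 and N5-N4 each rise to a double bond, while C8-N10, C8-N5, N9-C3 and N4-C3 each drop to a single bond.

The one changed group is the substituent on C11: a methyl group in the methyl member, making the alkene propene, and a trifluoromethyl group in the trifluoromethyl member. It sits directly on a reacting atom, one that gains a bond to C8.

Each product is bicyclic: C8 and C3 are the bridgeheads, linked by three two-atom bridges, N5-N4, N10-N9 and C11-C1.

All barriers here are electronic energies in the gas phase; the zero of both barriers is the separated molecules; both levels use one set of geometries, optimised at B3LYP-D3(BJ)/def2-SVP; gaps of 1.0 kcal/mol or less are left uncalled. At B3LYP-D3(BJ)/def2-SVP the barrier is 9.7 kcal/mol for the methyl member and 12.3 kcal/mol for the trifluoromethyl member, a gap of 2.6 kcal/mol with the methyl member as the lower. The methyl member's barrier stands at 13.7 kcal/mol and the trifluoromethyl member's at 17.2 kcal/mol at ωB97M-V/def2-TZVP: the two lie 3.5 kcal/mol apart, and the methyl member has the lower barrier. From B3LYP-D3(BJ)/def2-SVP to ωB97M-V/def2-TZVP the methyl member's barrier moves by +4.0 kcal/mol and the trifluoromethyl member's by +4.9 kcal/mol; with its sign, as the trifluoromethyl member's barrier less the methyl member's, the gap reads +2.6 kcal/mol and then +3.5 kcal/mol: a move of 0.9 kcal/mol. For the 319 pairs counted in this class, which 277 reactions make up, by size, the median move is 4.0 kcal/mol for a barrier and 0.6 kcal/mol for a gap, and eight gaps of ten move by 1.6 kcal/mol or less; 193 of the pairs have a gap that is called at B3LYP-D3(BJ)/def2-SVP: at ωB97M-V/def2-TZVP the order is kept in 151 of these, turned round in 6 and too close to call in 36; the class's count takes in this pair too. Where a further pair of the class comes in, take the gap at B3LYP-D3(BJ)/def2-SVP as the estimate of the gap at ωB97M-V/def2-TZVP, usually to within 1.6 kcal/mol; a barrier by itself moves by 4.0 kcal/mol in the median, at least twice as far as a gap (0.6 kcal/mol); none of these numbers says how accurate either level is. With 0.9 kcal/mol, the move of this pair's gap lies within the allowance of 1.6 kcal/mol; the order of the two holds, with the methyl member the lower at B3LYP-D3(BJ)/def2-SVP as at ωB97M-V/def2-TZVP.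

How often such an estimate holds was counted on some computed cases of the class; for further cases it may hold less often.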